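`C[C@@H:9]1[CH:1]=[C:3](C(F)(F)F)[CH2:7][C:8]1=[O:5]>>C/[CH:9]=[CH:1]/[C:3](C(F)(F)F)=[CH2:7].[C-:8]#[O+:5]`

`C[C@@H:9]1[CH:1]=[C:3](c2ccc(Br)cc2)[CH2:7][C:8]1=[O:5]>>C/[CH:9]=[CH:1]/[C:3](c1ccc(Br)cc1)=[CH2:7].[C-:8]#[O+:5]`

Taken from left to right as drawn, the one reaction is a cheletropic loss of carbon monoxide from a cyclic ketone to a diene and so is the other.

The single change between the two structures is the group on C3: the trifluoromethyl member carries a trifluoromethyl group there, the 4-bromophenyl member a 4-bromophenyl group. The left-hand side of each reaction is one molecule, a ketone whose ring has five atoms, all of them carbon. That ring runs through C9, C1, C3, C7 and C8, and O5 is the carbonyl oxygen on C8. The right-hand side of each reaction is two molecules: an open-chain diene holding C9, C1, C3 and C7, and carbon monoxide, made of C8 and O5. In both reactions, C9-C8 breaks and C7-C8 breaks. No pair of atoms unbonded on the left-hand side is bonded on the right-hand side. C9-C1 rises to a double bond, and C3-C7 rises to a double bond. C1-C3 drops to a single bond. C8-O5 is drawn double on the left-hand side and triple on the right-hand side. The changed group is bonded to C3 on both sides, and C3 is an end of both C1-C3 and C3-C7. On the left-hand side, C3 is also next to C7, an end of a bond that breaks, and two bonds from C8.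

Neither the kind of energy nor the level changes: each number is an electronic reaction energy at B3LYP-D3(BJ)/def2-SVP; reactants and products keep their gas-phase structures, and the solvent model is applied to these in a single-point calculation; reaction energies are ranked with their signs, the more negative being the lower, and not ranked at 1.0 kcal/mol or less apart; right-hand side less left-hand side, taken between the separate, relaxed molecules of the two sides: that is either member's reaction energy.

The trifluoromethyl member has a reaction energy of 28.5 kcal/mol in the gas phase, the 4-bromophenyl member one of 30.2 kcal/mol, so that the trifluoromethyl member lies 1.7 kcal/mol lower.

The trifluoromethyl member's reaction energy in a conductor-like polarizable continuum model of toluene amounts to 29.7 kcal/mol, the 4-bromophenyl member's to 31.7 kcal/mol: the trifluoromethyl member is lower in reaction energy by 2.0 kcal/mol.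

The difference, the 4-bromophenyl member's reaction energy less the trifluoromethyl member's, is itself a reaction energy: that of a formal exchange, the 4-bromophenyl member's reaction run forwards and the trifluoromethyl member's run backwards.

As the medium changes, the trifluoromethyl member's reaction energy shifts by +1.2 kcal/mol, the 4-bromophenyl member's by +1.5 kcal/mol; the difference reads +1.7 kcal/mol in the gas phase and +2.0 kcal/mol in the conductor-like model of toluene and so changes by 0.3 kcal/mol.

In this class, where 320 pairs of 264 reactions are counted, by size, reaction energies shift by 1.3 kcal/mol in the median and differences change by 0.2 kcal/mol; eight in ten differences change by no more than 0.4 kcal/mol; a lower member can be named in the gas phase in 192 pairs: in the conductor-like model of toluene the same member is lower in 178, the other in none, and the call is too close in 14; that count includes this pair.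

On a further pair from this class, take the difference as it stands in the gas phase and use that value in the conductor-like model of toluene: eight pairs out of ten stay within 0.4 kcal/mol; of the 192 ranked pairs the ranking survives in 178; for a single reaction energy the median shift is 1.3 kcal/mol, two times the difference's 0.2 kcal/mol or more; agreement between the two settings is counted; the accuracy of the continuum model is a separate matter.

This pair: a change of 0.3 kcal/mol in the difference, within the 0.4 kcal/mol that covers eight pairs in ten; and the trifluoromethyl member keeps the lower reaction energy from the gas phase to the conductor-like model of toluene.

How often such an estimate holds was counted on some computed cases of the class; for further cases it may hold less often.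

With the geometries unchanged, a better level, ωB97M-V/def2-TZVP, gives gas-phase reaction energies of +24.2 kcal/mol for the trifluoromethyl member and +24.7 kcal/mol for the 4-bromophenyl member. By those values the two reaction energies are too close to rank. In toluene, by the same solvent shifts as above, they become +25.4 kcal/mol for the trifluoromethyl member and +26.2 kcal/mol for the 4-bromophenyl member, so there the two reaction energies are too close to rank.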